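`CCC(=O)/[C:5](C)=[S+:8]/[O-:4].FC(F)(F)[C:6]#[CH:9]`

The ring to keep in view has five atoms, C5, S8, O4, C6 and C9, and the step as drawn is `CCC(=O)/[C:5](C)=[S+:8]/[O-:4].FC(F)(F)[C:6]#[CH:9]>>CCC(=O)[C@:5]1(C)[S:8][O:4][C:6](C(F)(F)F)=[CH:9]1`. As drawn, from left to right, this step is a 1,3-dipolar cycloaddition of a sulfine (a thiocarbonyl oxide) to an alkyne. This sulfine has two forms, and this step starts from the one with the larger group on carbon across from the oxygen; its barrier and reaction energy count from that form alone. Partner A is `CCC(=O)/[C:5](C)=[S+:8]/[O-:4]`, which bears O4, C5 and S8, and partner B is `[CH:9]#[C:6]C(F)(F)F`, which bears C6 and C9.

Reading the drawing first. Two bonds form, C5-C9 and O4-C6, and they close the ring. In partner A, C5 carries a methyl group and the carbonyl group of a propanoyl chain, and it is double-bonded to S8, which carries the formal positive charge, while O4 on sulfur carries the formal negative one. In the product C5-S8 drops to a single bond. In partner B, C6 carries the trifluoromethyl group and C9 carries a hydrogen, and the triple bond between them is drawn as a double bond in the ring.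

Open questions for later me: how long are the new bonds at the saddle point, how far has each come, what happens to the old bonds, which partner gives electrons, how high is the barrier, and where does the step end?

Lengths come first. The optimised saddle point has C5-C9 at 2.23 Å and O4-C6 at 2.09 Å at the transition state, with a single imaginary frequency of 455i cm-1. For scale, the finished ring has C5-C9 at 1.52 Å at the product end of the path and O4-C6 at 1.35 Å.

Now bond orders. By bond order is meant the Wiberg bond order in the IAO basis, by charge the IAO charge, at B3LYP-D3(BJ)/def2-SVP. The bond order of C5-C9 at the transition state, 0.32, and that of O4-C6, 0.31, are about the same. In terms of distance covered, C5-C9 has covered 33% of the way to its product bond order at the transition state, and O4-C6 has covered 29% of the way to its product bond order. For the pair of new bonds I note a synchronicity of 0.94 at the transition state. What about the bonds already there? The same structure has a bond order of 1.28 for C5-S8 at the transition state, a bond order of 2.47 for C9-C6 and a bond order of 1.17 for S8-O4.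

Where between reactant and product does this lie? The saddle point is early. Does anything stop along the way? The path has a single stage.

Which partner gives electrons? Pairing the frontier orbitals each way, the gap from the HOMO of partner A to the LUMO of partner B at B3LYP-D3(BJ)/def2-SVP, 6.9 eV, is larger than the gap from the HOMO of partner B to the LUMO of partner A at B3LYP-D3(BJ)/def2-SVP, 5.7 eV. Counting the charge on each molecule, the calculation has a net charge of 0.01 e on partner A at the transition state and a net charge of -0.01 e on partner B at the transition state.

How high is the climb, then? Unless something else is named, an energy here is a free energy (harmonic, 1 M) at ωB97M-V/def2-TZVP on geometries from B3LYP-D3(BJ)/def2-SVP in the gas phase and a barrier is counted from the separated molecules. For this step the calculation has a barrier that comes to 34.3 kcal/mol above the separated molecules, in free energy (harmonic, 1 M) at ωB97M-V/def2-TZVP//B3LYP-D3(BJ)/def2-SVP in the gas phase. And the end point: the step closes with a reaction energy of -38.9 kcal/mol between the separate, relaxed molecules of the two sides, in free energy (harmonic, 1 M) at ωB97M-V/def2-TZVP//B3LYP-D3(BJ)/def2-SVP in the gas phase.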